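`C[Si](C)(C)[C-:7]([CH:8]=[CH2:9])[N+:2](C)=[CH2:6]`

Let us put one change on the board: the group on C7. In one member it is trimethylsilyl, in the other it is methyl, and the rest of the skeleton is identical. We write the trimethylsilyl member as `C[Si](C)(C)[C-:7]([CH:8]=[CH2:9])[N+:2](C)=[CH2:6]>>C[Si](C)(C)[C:7]1=[CH:8][CH2:9][CH2:6][N:2]1C` and the methyl member as `C[C-:7]([CH:8]=[CH2:9])[N+:2](C)=[CH2:6]>>C[C:7]1=[CH:8][CH2:9][CH2:6][N:2]1C`.

Let us read the left side of each arrow slowly. C7 bears the formal minus charge and is bonded to N2, which bears the formal plus charge and holds a double bond to the methylene end C6. C7 also carries the arm C8 and C9, with a double bond between those two atoms. On the right side of each arrow stands a five-membered ring with one nitrogen in it. To get there, C6-C9 forms, N2-C6 drops to a single bond, C8-C9 drops to a single bond and C7-C8 rises to a double bond. The varied group sits directly on C7, an atom of C7-C8, and it stands on neither end of the new bond C6-C9.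

What is open for us? How high is the barrier in each member, and how far apart do the two lie? At the transition state, how far has C6-C9 come, and what charge sits on its two ends, C6 and C9? Where does each step end?

We start with the energies, and the level is ωB97M-V/def2-TZVP//B3LYP-D3(BJ)/def2-SVP in the gas phase and the energies are given in electronic energy, unless something else is named; a barrier is counted from the reactant at its lowest located minimum. Setting the two members side by side, from the trimethylsilyl member to the methyl member the barrier in electronic energy above the reactant at its lowest located minimum at ωB97M-V/def2-TZVP//B3LYP-D3(BJ)/def2-SVP in the gas phase goes up by 2.5 kcal/mol, from 8.5 kcal/mol to 11.0 kcal/mol.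

Now we place the two transition states next to each other, and charges are IAO charges and bond orders are Wiberg bond orders in the IAO basis, at B3LYP-D3(BJ)/def2-SVP. On the position along the path, the transition state is early in both members. The bond we want to see is the new one, C6-C9, with its end C9. The two members are about the same in the share of its change in bond order that C6-C9 has made and the charge on C9, all at the transition state. Then we turn to the other end of that bond, C6, and compare the two members there. The charge on C6 at the transition state of the trimethylsilyl member, -0.25 e, is more positive than that at the transition state of the methyl member, -0.28 e.

Next we go to the end of each step, the ring on the right of the arrow. The reaction energy in electronic energy between the separate, relaxed molecules of the two sides at ωB97M-V/def2-TZVP//B3LYP-D3(BJ)/def2-SVP in the gas phase for the trimethylsilyl member, -47.3 kcal/mol, is lower than that for the methyl member, -46.1 kcal/mol.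

One question remains on the board: how does the pair of barriers look with the geometry method alone? The barrier in electronic energy above the reactant at its lowest located minimum at B3LYP-D3(BJ)/def2-SVP in the gas phase for the trimethylsilyl member, 9.2 kcal/mol, is lower than that for the methyl member, 12.9 kcal/mol.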